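Which bonds have to be made and which broken in `COc1ccccc1[C@@:8]1(C(F)(F)F)[CH2:4][C:9](=O)[O:6]1>>COc1ccccc1[C:8](C(F)(F)F)=[O:6].O=[C:9]=[CH2:4]`?

As drawn, from left to right, this step is a [2+2] cycloreversion of a beta-lactone to a ketene and a carbonyl compound.

Two bonds break: C4-C8 and O6-C9. Two others stay in place and change their order: C4-C9 rises to a double bond, and C8-O6 rises to a double bond. Those four bonds are the whole of the change, and each of the labelled atoms C4, C8, C9 and O6 takes part in two of them.

Now look at the reactant on the left. It is a lactone whose ring has four atoms, one of them an oxygen. Go round that ring by its labels: C8 is bonded to C4, C4 to C9, C9 to O6, and O6 back to C8. C4 is a methylene carbon and bears two hydrogens. C9 is the carbonyl carbon of the lactone, and its carbonyl oxygen lies outside the ring and carries no label. C8 is a stereocentre. Beyond its two ring bonds it bears a trifluoromethyl group and a benzene ring, and that benzene ring has a methoxy group on the carbon next to the one attached to C8.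

On the right, the ring is gone and there are two molecules. C8 and O6 are now the carbonyl group of the ketone `COc1ccccc1[C:8](=[O:6])C(F)(F)F`, and C8 is no longer a stereocentre. C4 and C9 are now the two carbons of the ketene `[CH2:4]=[C:9]=O`, with the two hydrogens on C4 and the oxygen on C9.

Geometries from B3LYP-D3(BJ)/def2-SVP; on them electronic energies in the gas phase, barriers from the reactant at its lowest located minimum. At B3LYP/def2-SVP this step's barrier is 55.9 kcal/mol, at B3LYP-D3(BJ)/def2-SVP 55.1 kcal/mol: a move by -0.8 kcal/mol. Its class, 161 steps computed alike, has a median of -0.6 kcal/mol for that change, with eight of ten from -1.1 kcal/mol to 0.0 kcal/mol: this step lies inside that span. What to allow for on a next step of this class computed alike: 0.6 kcal/mol around the barrier at B3LYP/def2-SVP with the class's median added, as in eight of ten or more of these steps. Held against this step: the sum, 55.3 kcal/mol, lies 0.2 kcal/mol from the barrier at B3LYP-D3(BJ)/def2-SVP, 55.1 kcal/mol: inside the allowance. B3LYP-D3(BJ)/def2-SVP puts this step's barrier too low: on the same geometries ωB97M-V/def2-TZVP gives 62.8 kcal/mol.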